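`CO/[C:6]([CH:2]=[O:9])=[C:3](\C)[CH3:1]`

Both reactants carry an aldehyde group on C6 and, across the C3-C6 double bond, two methyl groups on C3, one of which is C1. In the methoxy member, the group on C6 is a methoxy group with its oxygen bonded directly to C6: `CO/[C:6]([CH:2]=[O:9])=[C:3](\C)[CH3:1]>>CO/[C:6](=[CH:2]/[OH:9])[C:3](C)=[CH2:1]`. In the 2-methoxyphenyl member, `COc1ccccc1[C:6]([CH:2]=[O:9])=[C:3](C)[CH3:1]`, a phenyl ring stands on C6 in its place, and the methoxy oxygen sits on the ring carbon next to the one bonded to C6. As drawn, H1 leaves C1 and ends on O9: H1-O9 forms and H1-C1 breaks. C1-C3 and C6-C2 each rise to a double bond, while C3-C6 and C2-O9 each drop to a single bond. The varied group therefore sits on neither end of the moving hydrogen's path, but on C6, in the middle of the chain from C1 to O9.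

From the structures, the forecaster reasoned that C2 and C6 would take on electron-poor character at the transition state. It expected an oxygen directly on C6 to ease that character as a strong lone-pair donor. The 2-methoxyphenyl group should donate much more weakly, because its oxygen is separated from C6 by the ring. The forecaster expected the ring to twist out of the plane of the enal, which would lose part of even that help. The forecaster concluded that the methoxy member would have the lower barrier, and it guessed the size of the gap.

What follows is electronic energy at ωB97M-V/def2-TZVP on geometries from B3LYP-D3(BJ)/def2-SVP in the gas phase wherever nothing else is named, with each barrier counted from the reactant at its lowest located minimum. The blind forecast that the methoxy member would have the lower barrier does not hold: the barrier in electronic energy above the reactant at its lowest located minimum at ωB97M-V/def2-TZVP//B3LYP-D3(BJ)/def2-SVP in the gas phase for the methoxy member, 32.7 kcal/mol, is higher than that for the 2-methoxyphenyl member, 29.2 kcal/mol. On the size of the gap, the blind forecast of 2.0 kcal/mol for the gap by which the methoxy member would lie below the other, both barriers taken in electronic energy above the reactant at its lowest located minimum at ωB97M-V/def2-TZVP//B3LYP-D3(BJ)/def2-SVP in the gas phase, came out 5.5 kcal/mol too large. Side by side, the barrier in electronic energy above the reactant at its lowest located minimum at ωB97M-V/def2-TZVP//B3LYP-D3(BJ)/def2-SVP in the gas phase of the methoxy member lies 3.5 kcal/mol above that of the 2-methoxyphenyl member.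

The two bonds to H1 come next, in each transition state. By bond order is meant the Wiberg bond order in the IAO basis, by charge the IAO charge, at B3LYP-D3(BJ)/def2-SVP. H1-C1 and H1-O9 are about equally far along at the transition state of the methoxy member, and at the transition state of the 2-methoxyphenyl member, H1-C1 and H1-O9 are about equally far along. Along the path, the transition state is central in both members. The two members are about the same in the share of its change in bond order that H1-O9 has made, the share of its change in bond order that H1-C1 has made, the charge on H1, the charge on C1 and the charge on O9, all at the transition state.

The path ends at `C=C(C)/C(=C\O)OC` for one member and `C=C(C)/C(=C\O)c1ccccc1OC` for the other. For these end points, the reaction energy in electronic energy between the reactant and the product, each at its lowest located minimum at ωB97M-V/def2-TZVP//B3LYP-D3(BJ)/def2-SVP in the gas phase for the 2-methoxyphenyl member, 8.7 kcal/mol, is lower than that for the methoxy member, 10.7 kcal/mol. Finally, the barrier in electronic energy above the reactant at its lowest located minimum at B3LYP-D3(BJ)/def2-SVP in the gas phase for the 2-methoxyphenyl member, 25.7 kcal/mol, is lower than that for the methoxy member, 29.5 kcal/mol.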